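`C[N:9]1C[CH:1]=[C:8](O)[C:5]1=[O:3]>>C[N:9]1C[CH:1]1[C:8](O)=[C:5]=[O:3]` The reactant is a five-membered lactam with a methyl group on nitrogen, a ring carbon-carbon double bond and a hydroxyl group on the alkene carbon next to the carbonyl. The product is an aziridine with a methyl group on nitrogen that bears a hydroxyketene side chain. As drawn, N9-C1 forms and N9-C5 breaks.

Atom by atom, the IAO charge, at B3LYP-D3(BJ)/def2-SVP, in e at the reactant end of the path, then at the transition state, then at the product end: C1 -0.22, 0.01, -0.03; C8 0.16, -0.04, -0.02; C5 0.37, 0.33, 0.40; N9 -0.16, -0.16, -0.27; O3 -0.50, -0.44, -0.26. C8 is the alkene carbon that carries the hydroxyl group and sits next to the carbonyl carbon C5; the largest shift toward negative charge among the labelled atoms on the way to the transition state is C8's: 0.20 e. C1 is the other alkene carbon, bonded to one hydrogen and to the ring methylene group; the largest shift toward positive charge among the labelled atoms on the way to the transition state is C1's: 0.23 e.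

The Wiberg bond orders (IAO basis, at B3LYP-D3(BJ)/def2-SVP) of the bonds that change, again at the reactant end of the path, the transition state and the product end: N9-C1 0.04, 0.58, 0.97; N9-C5 1.20, 0.67, 0.02; C8-C1 1.71, 1.15, 0.99; C5-C8 0.98, 1.36, 1.62; C5-O3 1.64, 1.73, 2.06. The amide nitrogen N9 carries the methyl group and is bonded to the ring methylene group on both sides of the reaction. N9-C1 makes up 89% of the stretching of the two forming and breaking bonds in the transition state's imaginary mode (753i cm-1): the largest share. Added up over the changing bonds that end at one atom, the Wiberg orders at the reactant end of the path, at the transition state and at the product end come to: C8 (C8-C1 and C5-C8): 2.69, 2.51, 2.61, lowest at the transition state; C1 (N9-C1 and C8-C1): 1.75, 1.73, 1.96, at the transition state neither lowest nor highest by as much as 0.10. For the passage from the lactam ring to the aziridine with its ketene group, the calculation gives a 98.1 kcal/mol barrier in electronic energy above the minimum at the reactant end of the path at ωB97M-V/def2-TZVP//B3LYP-D3(BJ)/def2-SVP in the gas phase.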